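`CC(C)(C)/[C:7](C)=[S+:9]/[O-:1].FC(F)(F)[C:2]#[C:6]C(F)(F)F`

We start with the bonds: C7-C2 and O1-C6 have to be made, and nothing has to be broken outright as drawn, in the reaction `CC(C)(C)/[C:7](C)=[S+:9]/[O-:1].FC(F)(F)[C:2]#[C:6]C(F)(F)F>>CC(C)(C)[C@@:7]1(C)[S:9][O:1][C:6](C(F)(F)F)=[C:2]1C(F)(F)F`. As drawn, from left to right, this step is a 1,3-dipolar cycloaddition of a sulfine (a thiocarbonyl oxide) to an alkyne.

Let us read the left-hand side slowly. C7 carries a tert-butyl group and a methyl group and is doubly bonded to S9. S9 in turn carries O1, and the drawing puts a formal plus charge on S9 and a formal minus charge on O1. The other partner is a chain of four carbons: C2 and C6 are joined by a triple bond, and each of them carries one trifluoromethyl group, so the two ends of the alkyne bear the same substituent.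

On the right-hand side, C7, S9, O1, C6 and C2 make up a five-membered ring. The formal charges are gone, and C7 now holds four different groups: tert-butyl, methyl, S9 and C2. In the ring, S9 is bonded to C7 and O1, and O1 is bonded to S9 and C6. C7-S9 drops to a single bond, and C2-C6 goes from a triple bond to a double bond, which stays in the ring between the two carbons that bear the trifluoromethyl groups.

Now we walk along the path from the reactant end to the product end, and we fix our terms for the walk: unless something else is named, an energy here is an electronic energy at B3LYP-D3(BJ)/def2-SVP in the gas phase, and a barrier is counted from the complex of the two partners. For the bonds we follow, by bond order is meant the Wiberg bond order in the IAO basis.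

Look at the four atoms C7, C2, O1 and C6: at 2% of the stretch of the path in which the bonds change the electronic energy at B3LYP-D3(BJ)/def2-SVP in the gas phase is 8.7 kcal/mol above the complex of the two partners, with C7-C2 at 2.98 Å (bond order 0.04), O1-C6 at 2.38 Å (0.10).

How many stages does the path have? The path runs in one stage.

Where does the transition state lie? The transition state comes at 37% of the stretch of the path in which the bonds change. Judged by how far the bond changes have come, the transition state is early.

How high is that saddle point? In the calculation it stands at a 15.1 kcal/mol barrier in electronic energy above the complex of the two partners at B3LYP-D3(BJ)/def2-SVP in the gas phase, and beside it we place a 21.3 kcal/mol barrier in electronic energy above the complex of the two partners at ωB97M-V/def2-TZVP//B3LYP-D3(BJ)/def2-SVP in the gas phase.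

Now we return to the four atoms C7, C2, O1 and C6: at 50% of the stretch of the path in which the bonds change the electronic energy at B3LYP-D3(BJ)/def2-SVP in the gas phase is 10.7 kcal/mol above the complex of the two partners, with C7-C2 at 2.47 Å (bond order 0.40), O1-C6 at 1.63 Å (0.72).

At 50% of that stretch the path is not yet at its end: the energy there lies 66.0 kcal/mol above the minimum at the product end of the path. The calculation gives a reaction energy of -55.3 kcal/mol in electronic energy between the minima at the two ends of the path at B3LYP-D3(BJ)/def2-SVP in the gas phase. A basis as small as def2-SVP describes oxidised sulfur poorly. For steps of this kind the more reliable ωB97M-V/def2-TZVP puts the reaction energy about 8 kcal/mol higher than B3LYP-D3(BJ)/def2-SVP does, which would make it about -47 kcal/mol for this step.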